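Which bonds change, and how high is the barrier, when the ester `C[C:3](=[O:9])[O:1][C@H:2]([CH3:8])c1cccc(Cl)c1` gives off the acid `CC(=O)O` and the alkene `C=Cc1cccc(Cl)c1`?

C2 carries the meta-chlorophenyl ring, the methyl carbon C8 and the ester oxygen O1. O1 is joined to the carbonyl carbon C3, whose carbonyl oxygen is O9, and H8 sits on C8. The reaction as drawn is `C[C:3](=[O:9])[O:1][C@@H:2](c1cccc(Cl)c1)[CH3:8]>>C[C:3]([OH:9])=[O:1].Clc1cccc([CH:2]=[CH2:8])c1`. H8-O9 forms; H8-C8 and C2-O1 break. C8-C2 rises to a double bond, O1-C3 rises to a double bond, and C3-O9 drops to a single bond. At the transition state the reacting atoms form a ring of six atoms. The step drawn here, read from left to right, is an ester pyrolysis (syn elimination of an acid from a carboxylic or carbonic ester).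

From these structures the forecaster reasoned that the bond changes would pass through a single saddle in one continuous stage. The forecaster reasoned that H8 would have to leave C8 before it was fully bound to O9, so H8-C8 should change before H8-O9. A stretched C2-O1 and a hydrogen partway between C8 and O9 should place the transition state around the middle of the path. The forecaster judged that the ring on C2 would lower the barrier and that the chlorine would partly offset this.

Now the calculation. Throughout, barriers are counted from the minimum at the reactant end of the path; unless something else is named they are given in electronic energy, in the gas phase, at B3LYP-D3(BJ)/def2-SVP. For the bonds, by bond order is meant the Wiberg bond order in the IAO basis, by charge the IAO charge.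

How many stages does the path have? The blind forecast that the path would run in one stage holds: the path has a single stage.

The three bonds to look at are H8-O9, H8-C8 and C2-O1. At 49% of the stretch of the path in which the bonds change the electronic energy at B3LYP-D3(BJ)/def2-SVP in the gas phase is 37.7 kcal/mol above the minimum at the reactant end of the path, with H8-O9 at 1.60 Å (bond order 0.13), H8-C8 at 1.13 Å (0.75), C2-O1 at 2.04 Å (0.48).

Where does the transition state lie? The transition state comes at 62% of the stretch of the path in which the bonds change. The blind forecast that the transition state would be central holds: judged by how far the bond changes have come at the transition state, 51% on average (under 40% early, over 60% late), the transition state is central; the per cent of the stretch says where it lies on the way, which is another measure.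

How high is the barrier? One value is a barrier in electronic energy above the minimum at the reactant end of the path at ωB97M-V/def2-TZVP//B3LYP-D3(BJ)/def2-SVP in the gas phase that comes to 47.0 kcal/mol. The value for the path itself is a barrier in electronic energy above the minimum at the reactant end of the path at B3LYP-D3(BJ)/def2-SVP in the gas phase that comes to 41.2 kcal/mol. The blind forecast of 40.0 kcal/mol for the barrier in electronic energy above the minimum at the reactant end of the path at B3LYP-D3(BJ)/def2-SVP in the gas phase came out 1.2 kcal/mol too low, which counts as a hit.

Do the bonds change together or one after the other? H8-C8 reaches half of its change at 63% of the stretch of the path in which the bonds change; H8-O9 reaches half of its change at 65% of that stretch; C2-O1 reaches half of its change at 52% of that stretch. The blind forecast that H8-C8 would change before H8-O9 along the path stays open: the calculation does not settle it.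

Past the transition state, the atoms to look at are again H8, C8, O9, C2 and O1. At 75% of the stretch of the path in which the bonds change the electronic energy at B3LYP-D3(BJ)/def2-SVP in the gas phase is 30.8 kcal/mol above the minimum at the reactant end of the path, with H8-O9 at 1.02 Å (bond order 0.67), H8-C8 at 1.63 Å (0.15), C2-O1 at 2.18 Å (0.10). At 75% of that stretch the path is not yet at its end: the energy there lies 22.2 kcal/mol above the minimum at the product end of the path. The step shows a reaction energy of 8.6 kcal/mol in electronic energy between the minima at the two ends of the path at B3LYP-D3(BJ)/def2-SVP in the gas phase.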